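The bonds you have to make and break all stand in this drawing: `C[C:3](C)(C[CH3:8])[OH:2]>>C[C:3]1(C)C[CH2:8]1.[OH2:2]`. In this step a carbon-carbon bond forms, a hydrogen-oxygen bond forms, a carbon-hydrogen bond breaks and a carbon-oxygen bond breaks; the steps of its class, steps that start from one molecule, taken from two public data sets and computed anew, all share this pattern of bonds between the same elements. The sorting looks at the changing bonds and at which of them share an atom, at nothing beyond in the molecule; the members hold up to 10 non-hydrogen atoms.

Which bonds are they, by label? C8-H8 breaks and C3-O2 breaks; C8-C3 forms and O2-H8 forms. What are you looking at on the left? One molecule, `[CH3:8]C[C:3](C)(C)[OH:2]`, an open-chain tertiary alcohol of five carbons. And C3? It is the carbon that carries the hydroxyl oxygen O2, two methyl groups and one methylene group. Where do you find C8? It is the methyl carbon at the end of the ethyl arm, joined to that methylene group, with H8 as one of its three hydrogens. O2 bears one hydrogen of its own beside its bond to C3. How do the four bonds share their atoms? Each of the reacting atoms C3, O2, H8 and C8 stands in two of them, and at the saddle point these atoms form a ring of four atoms. What comes out? Two molecules: `C[C:3]1(C)C[CH2:8]1`, whose new three-membered ring holds C3, the methylene carbon and C8, with C8 now a methylene carbon and C3 bearing its two methyl groups and no oxygen; and `[OH2:2]`, where O2 carries the former H8 beside its own hydrogen.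

Counted from the minimum at the reactant end of the path: electronic energies, gas phase, geometries from B3LYP-D3(BJ)/def2-SVP throughout. At B3LYP/def2-SVP this step's barrier is 94.1 kcal/mol, at B3LYP-D3(BJ)/def2-SVP 93.5 kcal/mol: a move by -0.6 kcal/mol. Eight of ten of the 37 steps of its class computed alike show a move between -1.6 kcal/mol and -0.3 kcal/mol, with a median of -0.8 kcal/mol: this step lies inside that span. What carries over to a next step computed alike is the barrier at B3LYP/def2-SVP plus the class's median, with an allowance of 0.8 kcal/mol, as an estimate of the barrier at B3LYP-D3(BJ)/def2-SVP: of the steps counted, eight of ten or more bear that out. Taken as it is, this step's barrier at B3LYP/def2-SVP misses the one at B3LYP-D3(BJ)/def2-SVP by 0.6 kcal/mol; once the median is added the distance is 0.2 kcal/mol (the sum: 93.3 kcal/mol): within the allowance. This step is itself among the 37 steps counted.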